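`[CH:4]#[N+:3][CH2-:7].CC[N:8]=[C:1](C)C`

Two bonds have to be made, C4-C1 and C7-N8, in `[CH:4]#[N+:3][CH2-:7].CC[N:8]=[C:1](C)C>>CC[N:8]1[CH2:7][N:3]=[CH:4][C:1]1(C)C`. C1-N8 drops to a single bond, and N3-C4 drops from a triple to a double bond. Nothing is drawn as breaking. Let me read the partners. C4 carries a hydrogen and is triple-bonded to N3, which bears the positive charge. C7 is the methylene end and bears the negative charge. In the other partner, C1 carries two methyl groups and N8 carries an ethyl group, and both groups stay where they are. C4 is joined to C1 and C7 to N8, so a ring closes. The product holds a ring of five atoms.

As drawn, from left to right, this step is a 1,3-dipolar cycloaddition of a nitrile ylide to an imine.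

I take the saddle point of this step and keep it fixed throughout. Only the way of counting moves. How high is it? Which kind of energy do I quote? From which zero do I count? Which of these numbers do I call the barrier?

I settle my ground rules now: what follows is electronic energy at ωB97M-V/def2-TZVP on geometries from B3LYP-D3(BJ)/def2-SVP in the gas phase wherever nothing else is named, with each barrier counted from the separated molecules. I start with a barrier in electronic energy above the separated molecules at ωB97M-V/def2-TZVP//B3LYP-D3(BJ)/def2-SVP in the gas phase that comes to 9.3 kcal/mol.

Now the vibrations. Zero-point energy is the vibrational energy that a molecule keeps even in its lowest state. With it I write down a barrier in electronic energy with zero-point energy above the separated molecules at ωB97M-V/def2-TZVP//B3LYP-D3(BJ)/def2-SVP in the gas phase that comes to 11.5 kcal/mol.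

Enthalpy is next on my list, and I note a barrier in enthalpy above the separated molecules at ωB97M-V/def2-TZVP//B3LYP-D3(BJ)/def2-SVP in the gas phase that comes to 10.5 kcal/mol. Then free energy, and here I commit to a barrier in free energy (harmonic, 1 atm) above the separated molecules at ωB97M-V/def2-TZVP//B3LYP-D3(BJ)/def2-SVP in the gas phase that comes to 24.3 kcal/mol. The treatment of low modes is the next thing to vary. The calculation has a barrier in free energy (low modes after Grimme, 1 atm) above the separated molecules at ωB97M-V/def2-TZVP//B3LYP-D3(BJ)/def2-SVP in the gas phase that comes to 24.1 kcal/mol.

Now the standard state. With harmonic modes I get a barrier in free energy (harmonic, 1 M) above the separated molecules at ωB97M-V/def2-TZVP//B3LYP-D3(BJ)/def2-SVP in the gas phase that comes to 22.4 kcal/mol. With the low-mode treatment I get a barrier in free energy (low modes after Grimme, 1 M) above the separated molecules at ωB97M-V/def2-TZVP//B3LYP-D3(BJ)/def2-SVP in the gas phase that comes to 22.3 kcal/mol.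

That settles the kinds. Now the zero. So far I have counted from the separated molecules. The complex of the two partners is a starting point of its own. How far apart do the two zeros lie? Counted from the complex of the two partners the barrier in electronic energy at B3LYP-D3(BJ)/def2-SVP in the gas phase is 7.2 kcal/mol higher than counted from the separated molecules. Keep basis-set superposition in mind: with a double-zeta basis, partners that sit close use each other's basis functions, so the complex and the saddle point both come out a few kcal/mol too low relative to the separated molecules. I note that and move on. I now recount from the complex, kind by kind.

I write down a barrier in electronic energy above the complex of the two partners at ωB97M-V/def2-TZVP//B3LYP-D3(BJ)/def2-SVP in the gas phase that comes to 14.8 kcal/mol. For enthalpy I note a barrier in enthalpy above the complex of the two partners at ωB97M-V/def2-TZVP//B3LYP-D3(BJ)/def2-SVP in the gas phase that comes to 14.5 kcal/mol. Free energy gives me a barrier in free energy (harmonic, 1 atm) above the complex of the two partners at ωB97M-V/def2-TZVP//B3LYP-D3(BJ)/def2-SVP in the gas phase that comes to 19.0 kcal/mol. The low-mode treatment gives me a barrier in free energy (low modes after Grimme, 1 atm) above the complex of the two partners at ωB97M-V/def2-TZVP//B3LYP-D3(BJ)/def2-SVP in the gas phase that comes to 17.7 kcal/mol.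

Where does the step lead? The path has a reaction energy in electronic energy between the minima at the two ends of the path at B3LYP-D3(BJ)/def2-SVP in the gas phase that comes to -52.0 kcal/mol. The step has a reaction energy in electronic energy between the minima at the two ends of the path at ωB97M-V/def2-TZVP//B3LYP-D3(BJ)/def2-SVP in the gas phase that comes to -58.8 kcal/mol.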